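We start by writing the step on the board: `C[C:9](C)=[N+:4]=[N-:7].C1COC(C[C:6]#[CH:3])O1>>C[C:9]1(C)[N:4]=[N:7][C:6](CC2OCCO2)=[CH:3]1`.

The forecaster thought of the two methyl groups on C9 at once: they should lift the occupied frontier orbital of the dipole and make that carbon end strongly nucleophilic. Before we follow that thought, let us read the drawing with care.

The step drawn here, read from left to right, is a 1,3-dipolar cycloaddition of a diazo compound to an alkyne. Partner A is `C[C:9](C)=[N+:4]=[N-:7]`, which bears N4, N7 and C9, and partner B is `[CH:3]#[C:6]CC1OCCO1`, which bears C3 and C6. In partner A, C9 carries the two methyl groups and is joined to N4, and N4 is joined to the terminal N7. In partner B, C3 is the terminal alkyne carbon with its hydrogen, and C6 carries a methylene group that leads to a five-membered ring with two oxygen atoms. The new bonds C9-C3 and N7-C6 close a ring of five atoms, in which C3 and C6 are joined by a double bond and N4 and N7 by another. C9 ends as a ring carbon with four single bonds.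

Back to the forecaster's reasoning. The forecaster judged the chain on C6 too remote from the reacting atoms to matter through the pi system. The forecaster expected the methyl groups on C9 to narrow the frontier gap and lower the barrier relative to the parent dipole. It also expected those groups to push back against the alkyne. From this balance the forecaster inferred a figure for the barrier. The forecaster expected the contact from the nucleophilic C9 to C3 to be shorter than the contact N7-C6. It reasoned that both contacts should stay long against final single bonds and that the alkyne should stay nearly linear. It concluded that a strongly exothermic reaction would have an early transition state.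

Now we turn to the calculation. The level is ωB97X-D/def2-TZVP//B3LYP-D3(BJ)/def2-SVP in the gas phase, the energies are given in electronic energy and a barrier is counted from the separated molecules, unless something else is named. The path runs in one stage. For the two sides of the drawn step, we have a -58.7 kcal/mol reaction energy at ωB97X-D/def2-TZVP//B3LYP-D3(BJ)/def2-SVP in the gas phase, in electronic energy, between the separate, relaxed molecules of the two sides.

Next we look at the frontier orbitals of each molecule alone. Partner A brings the HOMO of partner A at -5.4 eV at B3LYP-D3(BJ)/def2-SVP and the LUMO of partner A at -1.0 eV at B3LYP-D3(BJ)/def2-SVP. Partner B brings the HOMO of partner B at -7.0 eV at B3LYP-D3(BJ)/def2-SVP and the LUMO of partner B at 1.1 eV at B3LYP-D3(BJ)/def2-SVP. The gap from the HOMO of partner A to the LUMO of partner B at B3LYP-D3(BJ)/def2-SVP, 6.5 eV, is larger than the gap from the HOMO of partner B to the LUMO of partner A at B3LYP-D3(BJ)/def2-SVP, 5.9 eV.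

Then comes the price of bending both molecules into their shapes at the top of the path, and what their contact pays back. For the energy budget, the 14.6 kcal/mol of electronic energy to distort partner A, the 8.5 kcal/mol of electronic energy to distort partner B and the electronic interaction energy of -13.1 kcal/mol between them add up to the barrier of 10.0 kcal/mol in electronic energy above the separated molecules at B3LYP-D3(BJ)/def2-SVP in the gas phase. The calculation arrives at a 14.8 kcal/mol barrier at ωB97X-D/def2-TZVP//B3LYP-D3(BJ)/def2-SVP in the gas phase, in electronic energy, above the separated molecules. The blind forecast of 14.0 kcal/mol for the barrier in electronic energy above the separated molecules at ωB97X-D/def2-TZVP//B3LYP-D3(BJ)/def2-SVP in the gas phase lies 0.8 kcal/mol under the calculated value and counts as a hit.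

Now the two contacts. The finished ring is our yardstick, with C9-C3 measuring 1.50 Å at the product end of the path and N7-C6 measuring 1.44 Å. Back at the transition state, the optimised structure has C9-C3 measuring 2.24 Å at the transition state. The forecast of 2.25 Å for C9-C3 is 0.01 Å longer than the calculated value and counts as a hit. At the nitrogen end of the new ring we find N7-C6 measuring 2.39 Å. The forecast of 2.55 Å for N7-C6 is 0.16 Å longer than the calculated value.

The structure also has a single imaginary frequency of 439i cm-1. C9-C3 makes up 63% of the stretching of the two forming bonds in the imaginary mode, and N7-C6 makes up 37% of the stretching of the two forming bonds in the imaginary mode.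

How far have the bonds come? The charges are IAO charges and the bond orders are of Wiberg's kind, in the IAO basis, at B3LYP-D3(BJ)/def2-SVP. The new contacts carry a bond order of 0.28 for C9-C3 at the transition state and a bond order of 0.22 for N7-C6. The old framework shows a bond order of 1.29 for C9-N4, a bond order of 2.59 for C3-C6 and a bond order of 2.28 for N4-N7. In terms of progress, C9-C3 has made 28% of its change in bond order, and N7-C6 has made 20% of its change in bond order. On average the two forming bonds stand at 24% of their change in bond order. As for the look of the transition state, the blind forecast that the transition state would be early holds: this is an early transition state.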